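We stand at the reactant end of the path, with the intact ring of `COC(=O)[C@H:5]1O[CH2:9][CH:3]=[CH:4]1` on the board. It is a five-membered ring: C5, the ring oxygen, C9, C3 and C4. C5 carries the ester group and one hydrogen, H5. C9 is a methylene carbon, and one of its two hydrogens is H9. Between C3 and C4 we draw the one double bond of the ring. Let us write the whole step beside it: `COC(=O)[C@H:5]1O[CH2:9][CH:3]=[CH:4]1>>COC(=O)[c:5]1o[cH:9][cH:3][cH:4]1.[H][H]`. The product side holds the ring `COC(=O)[c:5]1[cH:4][cH:3][cH:9]o1` and the molecule `[H][H]`, which is built from H5 and H9.

Read bond by bond, H5-H9 forms, H5-C5 breaks and C9-H9 breaks. C5-C4 and C3-C9 each rise to a double bond, and C4-C3 drops to a single bond. Both hydrogens come from ring carbons joined to the same oxygen, and one new bond unites them. Three questions go up on the board. How high is the climb? Where on the path does the transition state lie? And do H5-C5 and C9-H9 change together, or one after the other?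

A word on how we count: barriers are counted from the minimum at the reactant end of the path; unless something else is named they are given in electronic energy, in the gas phase, at B3LYP-D3(BJ)/def2-SVP, and bond orders are Wiberg bond orders in the IAO basis. We begin our walk with H5 on C5 and H9 on C9, and these are the atoms to look at. In the calculation, 1% into the stretch of the path in which the bonds change, the electronic energy at B3LYP-D3(BJ)/def2-SVP in the gas phase stands at 21.3 kcal/mol above the minimum at the reactant end of the path; H5-H9 is 1.72 Å long (bond order 0.03), H5-C5 is 1.15 Å long (0.84), C9-H9 is 1.14 Å long (0.88).

Now we move on along the path to the saddle point. The transition state lies at 38% of the stretch of the path in which the bonds change, and judged by how far the bond changes have come, the transition state is central. The same three bonds are worth reading again at this stage of the path. Here, 38% into the stretch of the path in which the bonds change, the electronic energy at B3LYP-D3(BJ)/def2-SVP in the gas phase stands at 49.8 kcal/mol above the minimum at the reactant end of the path; H5-H9 is 1.07 Å long (bond order 0.41), H5-C5 is 1.50 Å long (0.45), C9-H9 is 1.48 Å long (0.48).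

Now for the height of the climb. The climb to the transition state comes out as a barrier of 49.8 kcal/mol in electronic energy above the minimum at the reactant end of the path at B3LYP-D3(BJ)/def2-SVP in the gas phase, and as a barrier of 53.5 kcal/mol in electronic energy above the minimum at the reactant end of the path at ωB97M-V/def2-TZVP//B3LYP-D3(BJ)/def2-SVP in the gas phase.

Our remaining question concerns the two bonds to the ring carbons. Along the path H5-C5 and C9-H9 change together, and H5-C5 and C9-H9 are about equally far along at the transition state. Where each of them stands on the stretch is worth a look as well. H5-C5 is half changed at 38% of the stretch of the path in which the bonds change, and C9-H9 is half changed at 39% of that stretch. Seen as a whole, along the path the bonds change in one stage.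

We walk on toward the product end, with the same two ring carbons and the same two hydrogens in view. For this pair of hydrogens and their carbons, 96% into the stretch of the path in which the bonds change, the electronic energy at B3LYP-D3(BJ)/def2-SVP in the gas phase stands at 21.8 kcal/mol above the minimum at the reactant end of the path; H5-H9 is 0.77 Å long (bond order 0.93), H5-C5 is 2.08 Å long (0.05), C9-H9 is 2.07 Å long (0.05).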